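All that the forecaster could see was the drawn reaction, with the bonds that change marked on it: `CS(=O)(=O)[N:8]=[N+:9]=[N-:5].COC(=O)OC[C:2]#[CH:1]>>COC(=O)OC[c:2]1[n:8](S(C)(=O)=O)[n:9][n:5][cH:1]1`. No energy, length, charge or orbital level from the calculation was in its view. The step drawn here, read from left to right, is a 1,3-dipolar cycloaddition of an azide to an alkyne. Partner A is `CS(=O)(=O)[N:8]=[N+:9]=[N-:5]`, which bears N5, N8 and N9, and partner B is `[CH:1]#[C:2]COC(=O)OC`, which bears C1 and C2.

In the drawing, N8 carries the sulfonyl group and N5 is the far end of the nitrogen chain. C1 is the alkyne carbon that bears hydrogen, and C2 carries the methylene arm with its carbonate. Two bonds form, N8-C2 and N5-C1. The product as drawn contains a five-membered ring of two carbons and three nitrogens.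

The forecaster reasoned that bending the linear azide and the linear alkyne toward the geometry of the ring would cost energy. It expected the sulfonyl group to draw electron density out of the azide. That should bring the accepting orbital of the azide closer to the donating orbital of the alkyne, and it should lower the barrier somewhat. The forecaster judged the carbonate arm to be only mildly withdrawing. It argued that this arm would leave the alkyne essentially neutral and would offer no strong acceleration. The forecaster concluded with a single figure for the barrier.

For the geometry, the forecaster expected two forming bonds of unequal length. It mistook N5 for the more nucleophilic end of the azide, which is in fact the substituted nitrogen N8, and it reasoned that C1 should be the more accessible end of the alkyne. N5-C1 should then be the shorter of the two, and N8-C2 should be the longer. The forecaster named a definite length for each. It thought of the step as strongly exothermic yet costly in distortion, and it concluded that the transition state should sit near the middle of the path.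

Three questions therefore go to the calculation: how long the two forming bonds are at the saddle point, where that point lies on the path, and how high the barrier stands. The discussion takes them in that sequence, with geometry before energy.

The optimised saddle point carries a single imaginary frequency of 417i cm-1, and the path has a single stage. Its geometry has an N8-C2 distance of 2.21 Å at the transition state. The forecast of 2.30 Å for N8-C2 is 0.09 Å longer than the calculated value and counts as a hit. At the opposite side of the forming ring, the same structure shows an N5-C1 distance of 2.13 Å. The forecast of 2.15 Å for N5-C1 is 0.02 Å longer than the calculated value and counts as a hit. The product end of the path has an N8-C2 distance of 1.37 Å at the product end of the path and an N5-C1 distance of 1.36 Å.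

Distances alone leave open how far each bond has travelled, and a second measure is needed here. For that measure, bond orders are Wiberg bond orders in the IAO basis and charges are IAO charges, at B3LYP-D3(BJ)/def2-SVP. The saddle point has an N8-C2 bond order of 0.25 at the transition state and an N5-C1 bond order of 0.33. Within the azide and the alkyne, the same structure has an N9-N5 bond order of 2.15 and a C2-C1 bond order of 2.53. N8-C2 has made 21% of its change in bond order, and N5-C1 has made 24% of its change in bond order. N5-C1 and N8-C2 are about equally far along at the transition state. On average the two forming bonds stand at 22% of their change in bond order at the transition state. The blind forecast that the transition state would be central does not hold: the saddle point is early.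

The motion across the saddle point and the flow of charge add further detail. Of the stretching of the two forming bonds in the imaginary mode, N8-C2 makes up 33%, and of the stretching of the two forming bonds in the imaginary mode, N5-C1 makes up 67%. Partner A has taken up 0.05 e of charge at the transition state, and partner B has given up 0.05 e of charge at the transition state. Among the frontier orbitals of the separate partners, the gap from the HOMO of partner B to the LUMO of partner A at B3LYP-D3(BJ)/def2-SVP, 5.6 eV, is smaller than the gap from the HOMO of partner A to the LUMO of partner B at B3LYP-D3(BJ)/def2-SVP, 8.5 eV.

The last question concerns energy. Unless something else is named, barriers are counted from the separated molecules and given in electronic energy, in the gas phase, at ωB97M-V/def2-TZVP//B3LYP-D3(BJ)/def2-SVP. The two ends of the step are separated by a reaction energy that comes to -68.7 kcal/mol between the separate, relaxed molecules of the two sides, in electronic energy at ωB97M-V/def2-TZVP//B3LYP-D3(BJ)/def2-SVP in the gas phase. Continuum surroundings enter the discussion briefly. At B3LYP-D3(BJ)/def2-SVP, in electronic energy, the SMD (solvation model based on density) continuum model of acetonitrile in place of the gas phase raises the barrier, counted from the separated molecules, by 3.6 kcal/mol. At B3LYP-D3(BJ)/def2-SVP, in electronic energy, the SMD (solvation model based on density) continuum model of toluene in place of the gas phase raises the barrier, counted from the separated molecules, by 1.5 kcal/mol. For the height of the barrier itself, the barrier in electronic energy above the separated molecules in the gas phase, always with the saddle point and the minima on both sides as optimised at B3LYP-D3(BJ)/def2-SVP, comes to 7.8 kcal/mol at B3LYP-D3(BJ)/def2-SVP, 8.3 kcal/mol at PBE0-D3(BJ)/def2-SVP, 12.9 kcal/mol at ωB97X-D/def2-SVP, 18.6 kcal/mol at ωB97X-D/def2-TZVP and 16.3 kcal/mol at ωB97M-V/def2-TZVP. The blind forecast of 23.0 kcal/mol for the barrier in electronic energy above the separated molecules at ωB97M-V/def2-TZVP//B3LYP-D3(BJ)/def2-SVP in the gas phase lies 6.7 kcal/mol over the calculated value.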